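`C[C@H:6]1[CH:2]=[C:4](c2ccco2)[CH2:5][S:3]1(=O)=O>>C/[CH:6]=[CH:2]/[C:4](c1ccco1)=[CH2:5].O=[S:3]=O`

`C[C@H:6]1[CH:2]=[C:4](C2CCC2)[CH2:5][S:3]1(=O)=O>>C/[CH:6]=[CH:2]/[C:4](C1CCC1)=[CH2:5].O=[S:3]=O`

The two reactions shown share their class: either one, taken from left to right as drawn, is a cheletropic loss of sulfur dioxide from a 3-sulfolene to a diene.

The single change between the two structures stands on C4: the 2-furyl member carries a 2-furyl group there, and the cyclobutyl member carries a cyclobutyl group. The left-hand side of each reaction is one molecule, a five-membered ring of C6, C2, C4, C5 and S3, with two oxygen atoms on S3 and a double bond between C2 and C4. The right-hand side is two molecules: an open-chain diene containing C6, C2, C4 and C5, and sulfur dioxide, containing S3 and its two oxygen atoms. The bond changes are the same in both members. C6-S3 breaks and C5-S3 breaks, so the ring is gone and S3 is bonded to oxygen alone. C6-C2 rises to a double bond, and C4-C5 rises to a double bond. C2-C4 drops to a single bond, which links the two double bonds of the diene. The changed group sits directly on C4 on both sides, and C4 is an atom whose bonds change: in the ring it is a double-bonded neighbour of C2, and in the diene it is a double-bonded neighbour of C5.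

The four numbers rest on the structures optimised at B3LYP-D3(BJ)/def2-SVP, on which the harmonic frequencies are computed at the same level; the four reaction energies are computed at B3LYP-D3(BJ)/def2-SVP for the gas phase; two reaction energies within 1.0 kcal/mol of each other are too close to call; otherwise the more negative one is named as the lower; both reaction energies are defined alike: the difference between the separate, relaxed molecules of the two sides, with the left-hand side subtracted; zero-point correction means adding, for each molecule, the energy that its harmonic vibrations keep at absolute zero.

In electronic energy, 12.0 kcal/mol is computed as the reaction energy of the 2-furyl member, 10.0 kcal/mol as that of the cyclobutyl member: the cyclobutyl member is lower in reaction energy by 2.0 kcal/mol.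

The reaction energies in the zero-point-corrected energy are 8.3 kcal/mol (the 2-furyl member) and 6.3 kcal/mol (the cyclobutyl member): the cyclobutyl member is lower in reaction energy by 2.0 kcal/mol.

The cyclobutyl member's reaction energy less the 2-furyl member's equals the energy of an exchange on paper, in which the cyclobutyl member's reaction runs forwards and the 2-furyl member's backwards.

The 2-furyl member's reaction energy shifts by -3.7 kcal/mol between electronic energy and the zero-point-corrected energy; the cyclobutyl member's shifts by -3.7 kcal/mol: the difference stays at -2.0 kcal/mol, the same to the tenth.

For this class the count runs over 406 pairs, which draw on 286 reactions: one reaction energy shifts by 3.5 kcal/mol and a pair's difference by 0.2 kcal/mol (median sizes); in eight pairs out of ten the difference changes by 0.3 kcal/mol at most; a lower member can be named in electronic energy in 299 pairs: in the zero-point-corrected energy the same member is lower in 292, the other in none, and the call is too close in 7; the pairs counted for the class include this pair.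

For a pair of the class that was not counted, the difference in electronic energy is kept as the estimate in the zero-point-corrected energy, with 0.3 kcal/mol either way covering eight cases out of ten; the lower member stays the lower in 292 of 299 pairs that can be ranked; for a single reaction energy the median shift is 3.5 kcal/mol: at least twice a difference's 0.2 kcal/mol; the counts compare one setting with the other and give no verdict on the harmonic treatment.

In this pair the difference is the same to the tenth at both settings, within the rule's 0.3 kcal/mol; in electronic energy as in the zero-point-corrected energy, the lower reaction energy belongs to the cyclobutyl member.

How often such an estimate holds was counted on some computed cases of the class; for further cases it may hold less often.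

With the geometries unchanged, a better level, ωB97M-V/def2-TZVP, gives electronic reaction energies of +20.1 kcal/mol for the 2-furyl member and +18.8 kcal/mol for the cyclobutyl member.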